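What did the forecaster have to go on, and what was kept from it? It had the drawn structures and the bonds that change, and it saw none of the energies or geometries. The reactant `COC(=O)[N:5]1[O:4][CH2:3]1` is a three-membered ring of C3, O4 and N5, with a methyl ester group on N5. In the product `CO/C([O-])=[N:5]\[O+:4]=[CH2:3]` the ring is gone: C3-N5 breaks, O4 carries a formal positive charge, and the former carbonyl oxygen carries a formal negative one.

The forecaster reasoned that the electron pair of the breaking bond would end on nitrogen and spread into the ester group. It thought that this spreading would make the opening conceivable at all. The forecaster argued that separating charges without a solvent should be costly, so that the barrier should be high. It reasoned that a product lying above the reactant should give a late transition state. The breaking bond was therefore expected to be stretched well beyond a normal single bond at the saddle point.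

What must be known to begin with? The geometry. How long is the ring bond at the start, and how long at the top? The optimised structures have a C3-N5 distance of 1.42 Å at the reactant end of the path and a C3-N5 distance of 2.06 Å at the transition state. On this length, the forecast of 2.05 Å for C3-N5 was 0.01 Å too short, which counts as a hit.

A distance alone does not tell how much bonding remains, and for that a definition is needed: bond orders are Wiberg bond orders in the IAO basis and charges are IAO charges, at B3LYP-D3(BJ)/def2-SVP. The saddle point then shows a C3-N5 bond order of 0.37 at the transition state and a C3-O4 bond order of 1.43. Where does the electron density sit? On nitrogen the analysis finds a charge of -0.11 e on N5 at the reactant end of the path and a charge of -0.25 e on N5 at the transition state. Carbon carries a charge of 0.06 e on C3 at the reactant end of the path and a charge of 0.13 e on C3 at the transition state. How far along is the cleavage? By the count of bond order, C3-N5 has made 96% of its change in bond order, and along the path the bonds change in one stage. As to the place of the saddle point on the path, the blind forecast that the transition state would be late holds: this is a late transition state.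

Only now does the question of height come up, and it needs a convention before any value: energies are given in electronic energy at ωB97M-V/def2-TZVP//B3LYP-D3(BJ)/def2-SVP in the gas phase, unless something else is named, and a barrier is counted from the minimum at the reactant end of the path. Where does the path end? The product side comes with a reaction energy of 36.1 kcal/mol in electronic energy between the minima at the two ends of the path at ωB97M-V/def2-TZVP//B3LYP-D3(BJ)/def2-SVP in the gas phase. Does the climb depend on the functional? The geometry's own method yields a barrier of 43.0 kcal/mol in electronic energy above the minimum at the reactant end of the path at B3LYP-D3(BJ)/def2-SVP in the gas phase. A second functional on the same geometries returns a barrier of 49.8 kcal/mol in electronic energy above the minimum at the reactant end of the path at M06-2X/def2-TZVP//B3LYP-D3(BJ)/def2-SVP in the gas phase. A third functional, again on these geometries, comes to a barrier of 46.6 kcal/mol in electronic energy above the minimum at the reactant end of the path at ωB97M-V/def2-TZVP//B3LYP-D3(BJ)/def2-SVP in the gas phase. The blind forecast of 38.0 kcal/mol for the barrier in electronic energy above the minimum at the reactant end of the path at ωB97M-V/def2-TZVP//B3LYP-D3(BJ)/def2-SVP in the gas phase was 8.6 kcal/mol too low.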